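`CC(C)C[c:5]1[n:4][n:8][cH:6][n:3][n:2]1.C[C:1]#[CH:7]>>CC(C)C[C@@:5]12[N:4]=[N:8][C@@H:6]([N:3]=[N:2]1)[C:1](C)=[CH:7]2`

`CC(C)C[c:5]1[n:4][n:8][cH:6][n:3][n:2]1.[CH:7]#[CH:1]>>CC(C)C[C@:5]12[N:4]=[N:8][C@H:6]([N:3]=[N:2]1)[CH:1]=[CH:7]2`

As drawn, from left to right, either reaction is a Diels-Alder reaction of an azine with an alkyne.

The single change between the two structures sits on C1 of the alkyne: the methyl member has a methyl group there, and the hydrogen member has a hydrogen. The methyl member thus starts from propyne and the hydrogen member from acetylene, and C7 bears a hydrogen in both. The other partner is the same tetrazine in both reactions, a six-membered ring of four nitrogens and two carbons. C5 and C6 stand opposite each other in that ring; C5 bears an isobutyl group and C6 a hydrogen. Two bonds form: C5-C7 and C6-C1. As drawn, no bond breaks. The ring bonds C5-N2, C5-N4, N3-C6 and N8-C6 each drop to a single bond, while N2-N3 and N4-N8 each rise to a double bond. C7-C1, a triple bond in the alkyne, is a double bond in the product. The varied group stands directly on an atom that gains a bond, C1. Each product is a bridged bicycle with C5 and C6 as bridgeheads, joined by three two-atom bridges: N4-N8, N2-N3 and C7-C1.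

The energies at both levels rest on the geometries optimised at B3LYP-D3(BJ)/def2-SVP; for either member a barrier is the height above the separated molecules; every barrier below is an electronic energy in the gas phase; no lower barrier is named where the two lie within 1.0 kcal/mol.

The barriers at B3LYP/def2-SVP are 22.2 kcal/mol for the methyl member and 20.8 kcal/mol for the hydrogen member: the hydrogen member has the lower barrier, by 1.4 kcal/mol.

At B3LYP-D3(BJ)/def2-SVP the barrier is 14.1 kcal/mol for the methyl member and 13.9 kcal/mol for the hydrogen member: 0.2 kcal/mol apart, and so too close to call.

The change from B3LYP/def2-SVP to B3LYP-D3(BJ)/def2-SVP moves the methyl member's barrier by -8.1 kcal/mol and the hydrogen member's by -6.9 kcal/mol; with its sign, as the hydrogen member's barrier less the methyl member's, the gap reads -1.4 kcal/mol and then -0.2 kcal/mol: a move of 1.2 kcal/mol.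

Over 50 counted pairs, made of 50 reactions of this class, the sizes of the moves have these medians: 8.0 kcal/mol for a barrier, 0.9 kcal/mol for a gap; for eight of ten gaps the move is 1.2 kcal/mol or less; 28 of the pairs have a gap that is called at B3LYP/def2-SVP: at B3LYP-D3(BJ)/def2-SVP the order is kept in 15 of these, turned round in none and too close to call in 13; this pair is among those counted.

For a further pair of this class, what the gap is at B3LYP/def2-SVP serves as the estimate at B3LYP-D3(BJ)/def2-SVP, and eight of ten stay within 1.2 kcal/mol of that; against a gap's 0.9 kcal/mol, a barrier's own median move is 8.0 kcal/mol: twice as much or more; these numbers are on the change of level alone, not on how true either level is.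

For this pair the gap's move is 1.2 kcal/mol: within the 1.2 kcal/mol that covers eight cases of ten; the pair's order, called at B3LYP/def2-SVP, comes too close to call at B3LYP-D3(BJ)/def2-SVP.

How often such an estimate holds was counted on some computed cases of the class; for further cases it may hold less often.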